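`CC[C:6](=[CH2:3])[CH:5]=[O:2].C1[CH:4]=[CH:9]1`

I start from the ring of six reacting atoms at the saddle point, O2, C5, C6, C3, C4 and C9, in this reaction: `CC[C:6](=[CH2:3])[CH:5]=[O:2].C1[CH:4]=[CH:9]1>>CC[C:6]1=[CH:5][O:2][C@@H:9]2C[C@@H:4]2[CH2:3]1`. The step drawn here, read from left to right, is a hetero-Diels-Alder reaction of a heterodiene with an alkene. The heterodiene `[CH2:3]=[C:6]([CH:5]=[O:2])CC` is an aldehyde whose chain runs O2, C5, C6, C3: C5 is the aldehyde carbon with its one hydrogen, C6 carries the ethyl group, and C3 is a methylene end. The alkene `[CH:9]1=[CH:4]C1` is a three-membered ring, and its double bond C4-C9 has one hydrogen on each carbon, with the ring's methylene group bonded to both. Two bonds form: C3-C4 and O2-C9. C5-O2 drops to a single bond, C3-C6 drops to a single bond, and C4-C9 drops to a single bond, while C6-C5 rises to a double bond. The product has a new six-membered ring holding one oxygen, fused to the three-membered ring at C4-C9; C9 now bears O2 and C4 bears C3.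

Both barriers count from the separated molecules, at B3LYP-D3(BJ)/def2-SVP, with geometries and harmonic frequencies of that level, as ideal gases at 298.15 K and 1 atm each; in this class two molecules meet at the saddle point. The transition state computed for this step is the exo one; the endo one lies lower in energy. To the electronic barrier are added the changes in zero-point energy and thermal enthalpy and the entropy term, which is minus the temperature times the change in entropy. The electronic barrier of this step, 12.0 kcal/mol, becomes 25.3 kcal/mol in free energy: the correction amounts to +13.3 kcal/mol. Taken alone the entropy term amounts to +12.7 kcal/mol; joining two freely moving molecules into one unit at the saddle point trades translation and rotation for vibration. Among 153 steps of this class the correction runs from +13.8 kcal/mol to +15.5 kcal/mol in four cases of five, with +14.6 kcal/mol as its median; the step told here lies under that range. For a further step of the class: its electronic barrier plus 14.6 kcal/mol, margin 0.9 kcal/mol: enough in at least four of five counted steps. Here: 12.0 kcal/mol plus 14.6 kcal/mol makes 26.6 kcal/mol, against 25.3 kcal/mol computed: 1.3 kcal/mol apart, outside the margin.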